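In `Br[c:2]1[cH:1][cH:4]o[cH:7]1.COC(=O)[C:6](Cl)=[CH2:5]>>COC(=O)[C@@:6]1(Cl)[C@@H:4]2O[C@@H:7]([C:2](Br)=[CH:1]2)[CH2:5]1`, the bonds to be made are C4-C6 and C7-C5. As drawn, from left to right, this step is a Diels-Alder reaction.

What are the two molecules? The diene `Br[c:2]1[cH:1][cH:4]o[cH:7]1` is a furan: a five-membered ring of one oxygen and four carbons, with the oxygen joined to C4 and C7 and the bromine on C2. C1 stands between C2 and C4. The dienophile `[CH2:5]=[C:6](Cl)C(=O)OC` is a methyl ester whose carbon-carbon double bond runs between C5 and C6.

What sits at the reacting atoms? C4 and C7 each carry one hydrogen and the ring oxygen, and C7 is the neighbour of the bromine-bearing C2. C5 is a methylene end. C6 carries the chlorine and the methoxycarbonyl group.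

Which other bonds change as drawn? C6-C5 drops to a single bond. In the furan ring, C4-C1 and C2-C7 drop to single bonds, and C1-C2 rises to a double bond.

What is new in the product `COC(=O)[C@:6]1(Cl)[CH2:5][C@H:7]2O[C@@H:4]1[CH:1]=[C:2]2Br`? It is bicyclic: three bridges now link C4 and C7, namely the oxygen, the pair C1 and C2, and the pair C6 and C5. C6 now bears the chlorine, the methoxycarbonyl group, C4 and C5.

B3LYP-D3(BJ)/def2-SVP, gas phase, for energies, geometries and harmonic frequencies alike; in this class two molecules meet at the saddle point, and both barriers count from the separated molecules. A barrier with zero-point energy is the electronic barrier plus the change in the energy that vibrations retain at absolute zero. For this step the calculation gives 12.1 kcal/mol in electronic energy and 13.3 kcal/mol with zero-point energy: its correction is +1.2 kcal/mol. 3,922 steps counted for the class: a median correction of +1.7 kcal/mol, four in five between +1.3 kcal/mol and +2.1 kcal/mol; this step's correction lies under that range. For a further step of the class: its electronic barrier plus 1.7 kcal/mol, margin 0.4 kcal/mol: enough in at least four of five counted steps. Applied here the rule yields 13.8 kcal/mol, the calculation 13.3 kcal/mol; that leaves 0.5 kcal/mol, which is outside the margin.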